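What can be read before any number is known? Start with the groups on the reacting atoms, and take the cyclopropyl member as drawn: `[CH2:9]=[NH+:4][CH2-:1].C[C:5](C)=[CH:6]C1CC1>>C[C:5]1(C)[CH2:9][NH:4][CH2:1][C@@H:6]1C1CC1`. One partner, `[CH2:9]=[NH+:4][CH2-:1]`, is a chain of three heavy atoms, C9, N4 and C1, with a positive formal charge on N4 and a negative formal charge on C1. The other partner, `C[C:5](C)=[CH:6]C1CC1`, is an alkene with a double bond between C5 and C6. C5 bears two methyl groups. C6 bears one hydrogen and the cyclopropyl group. Two bonds form, C9-C5 and C1-C6, and the reacting atoms form a ring of five: C9, N4, C1, C6 and C5. As drawn, C9-N4 drops to a single bond, and C5-C6 drops to a single bond. The formal charges of the first partner are gone from the drawn product, `CC1(C)CNC[C@@H]1C1CC1`.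

What changes from member to member? The other three alkenes are `C[C:5](C)=[CH:6]OC(C)C`, `C[C:5](C)=[CH:6]C1CCC1` and `C[C:5](C)=[CH:6]C1OCCO1`. The dipole stays as it is, and so does the pair of methyl groups on C5. The variation sits directly on C6, a reacting atom, and one atom away from C5.

The drawings sort the members by the atom bonded to C6. In the isopropoxy member that atom is an oxygen. In the other three it is a ring carbon. Those three divide again. The cyclopropyl group is a ring of three carbons, and the cyclobutyl group is a ring of four carbons. The 1,3-dioxolan-2-yl group is a ring of five atoms, three carbons and two oxygens, and the carbon bonded to C6 carries both oxygens.

A sceptic stops here and asks what these drawings leave open. Does the atom on C6 separate the members? Do the oxygens in the ring separate them? A drawing holds no energies, and the questions stay open until each member has a height.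

What has to be known next is how high the barrier stands for each member. One convention comes ahead of those heights: the setting, unless another is named: electronic energy, ωB97M-V/def2-TZVP//B3LYP-D3(BJ)/def2-SVP, the gas phase, with a barrier measured from the separated molecules. Begin with one member from each kind of atom on C6: the barrier in electronic energy above the separated molecules at ωB97M-V/def2-TZVP//B3LYP-D3(BJ)/def2-SVP in the gas phase for the cyclopropyl member, 3.7 kcal/mol, and that for the isopropoxy member, 4.0 kcal/mol, are about the same. Now the other two ring members: the barrier in electronic energy above the separated molecules at ωB97M-V/def2-TZVP//B3LYP-D3(BJ)/def2-SVP in the gas phase for the 1,3-dioxolan-2-yl member, 0.6 kcal/mol, is lower than that for the cyclobutyl member, 2.7 kcal/mol. Across the four members, the calculation spans a range of 3.4 kcal/mol between the lowest and the highest value of the barrier in electronic energy above the separated molecules at ωB97M-V/def2-TZVP//B3LYP-D3(BJ)/def2-SVP in the gas phase in the series.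

With the heights in hand, the next task is to ask what else changes between the members, one quantity at a time. Start with geometry. How long is the forming bond one atom away from the varied group? In rising order of the length of C9-C5 at the transition state: the isopropoxy member, 2.36 Å; the cyclopropyl member, 2.42 Å, and the 1,3-dioxolan-2-yl member, 2.43 Å, and the cyclobutyl member, 2.45 Å, about the same.

And the forming bond at C6 itself, where the group sits? For the oxygen-bearing group and the ring with two oxygens, the optimised structures have C1-C6 at 2.53 Å at the transition state of the isopropoxy member and C1-C6 at 2.56 Å at the transition state of the 1,3-dioxolan-2-yl member. The two all-carbon rings have C1-C6 at 2.52 Å at the transition state of the cyclopropyl member and C1-C6 at 2.52 Å at the transition state of the cyclobutyl member.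

A length is a distance between atoms, and a sceptic also asks how much of each new bond exists at that point. A definition is needed here: by bond order is meant the Wiberg bond order in the IAO basis, at B3LYP-D3(BJ)/def2-SVP. Take the member with oxygen on C6: C9-C5 has covered 27% of the way to its product bond order at the transition state of the isopropoxy member, and C1-C6 has covered 25% of the way to its product bond order. Do those two figures separate the bonds? At the transition state of the isopropoxy member, C9-C5 and C1-C6 are about equally far along. Then the ring whose carbon on C6 carries two oxygens: C9-C5 has covered 25% of the way to its product bond order at the transition state of the 1,3-dioxolan-2-yl member, and C1-C6 has covered 22% of the way to its product bond order. The same question applies: at the transition state of the 1,3-dioxolan-2-yl member, C9-C5 and C1-C6 are about equally far along. Where along the path does the saddle point lie for the whole set? The transition state is early in all four members.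

One quantity remains to be tested, the energy of the complete step from the two partners to the ring. In rising order of the reaction energy in electronic energy between the separate, relaxed molecules of the two sides at ωB97M-V/def2-TZVP//B3LYP-D3(BJ)/def2-SVP in the gas phase: the 1,3-dioxolan-2-yl member, -73.3 kcal/mol; the cyclobutyl member, -71.5 kcal/mol, and the cyclopropyl member, -71.0 kcal/mol, about the same; the isopropoxy member, -69.1 kcal/mol.

Does the reaction energy go along with the barrier here?

Among the four members, in every pair that differs in both, the lower barrier in electronic energy above the separated molecules at ωB97M-V/def2-TZVP//B3LYP-D3(BJ)/def2-SVP in the gas phase goes with the lower reaction energy between the separate, relaxed molecules of the two sides.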